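Question: for the reaction `O=[C:1]=[C:7](F)F.CC[C:4]#[C:9]C(=O)OC>>CC[C:4]1=[C:9](C(=O)OC)[C:7](F)(F)[C:1]1=O`, how far does the barrier of this step differ from level to level when the structures stay those of a single optimisation?

Start with the structures as drawn. On the left, C1 carries the oxygen and stands in a double bond to C7, and C7 carries the two fluorine atoms. In the other molecule, C4 carries the ethyl group and C9 carries the methyl ester group, and C4 and C9 are joined by a triple bond. On the right, C7-C9 and C1-C4 are new bonds. C7-C1 drops to a single bond, C4-C9 is drawn double, and C1, C7, C9 and C4 make up a ring of four carbons. As drawn, from left to right, this step is a [2+2] cycloaddition of a ketene with an alkyne to a cyclobutenone.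

The saddle point and the minima on both sides were optimised at B3LYP-D3(BJ)/def2-SVP, and every other level in this answer is a single point on those geometries. Two things stay open. How high does the saddle point stand above the separated molecules at each level? And what does each change of level do to that number? The level is B3LYP-D3(BJ)/def2-SVP in the gas phase, the energies are given in electronic energy and a barrier is counted from the separated molecules, unless something else is named.

The shifts come before the barriers. What is the dispersion term worth at this saddle point? At B3LYP-D3(BJ)/def2-SVP, in electronic energy, the D3(BJ) dispersion term lowers the barrier, counted from the separated molecules, by 6.0 kcal/mol. Now keep that term and change the basis set: what is the shift at B3LYP-D3(BJ)/6-31G(d)? From B3LYP-D3(BJ)/def2-SVP to B3LYP-D3(BJ)/6-31G(d)//B3LYP-D3(BJ)/def2-SVP the barrier, counted from the separated molecules, falls by 1.7 kcal/mol; both barriers are in electronic energy in the gas phase. Then return to the basis set of the optimisation and change the functional: what is the shift at PBE0-D3(BJ)/def2-SVP? From B3LYP-D3(BJ)/def2-SVP to PBE0-D3(BJ)/def2-SVP//B3LYP-D3(BJ)/def2-SVP the barrier, counted from the separated molecules, falls by 1.7 kcal/mol; both barriers are in electronic energy in the gas phase.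

The barriers themselves come next, in the same order of levels. With the saddle point and the minima on both sides kept as optimised at B3LYP-D3(BJ)/def2-SVP, the barrier in electronic energy above the separated molecules in the gas phase comes to 3.9 kcal/mol at B3LYP-D3(BJ)/def2-SVP, 9.9 kcal/mol at B3LYP/def2-SVP, 2.2 kcal/mol at B3LYP-D3(BJ)/6-31G(d) and 2.2 kcal/mol at PBE0-D3(BJ)/def2-SVP.

Now the reaction energies, again level by level. At the level of the optimisation, the step as drawn has a reaction energy of -75.3 kcal/mol between the separate, relaxed molecules of the two sides, in electronic energy at B3LYP-D3(BJ)/def2-SVP in the gas phase. Next in the order stands a reaction energy of -69.1 kcal/mol between the separate, relaxed molecules of the two sides, in electronic energy at B3LYP/def2-SVP//B3LYP-D3(BJ)/def2-SVP in the gas phase. The change of basis set brings a reaction energy of -77.0 kcal/mol between the separate, relaxed molecules of the two sides, in electronic energy at B3LYP-D3(BJ)/6-31G(d)//B3LYP-D3(BJ)/def2-SVP in the gas phase. The last of the four levels gives a reaction energy of -84.2 kcal/mol between the separate, relaxed molecules of the two sides, in electronic energy at PBE0-D3(BJ)/def2-SVP//B3LYP-D3(BJ)/def2-SVP in the gas phase.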